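On the four-membered carbon ring of the reactant in `CC(=O)O[C:3]1=[CH:5][C:9](=O)[C@H:8]1C#N>>CC(=O)O/[C:3]([CH:5]=[C:9]=O)=[CH:8]/C#N`, an acetoxy group sits on C3 through its single-bonded oxygen, and a cyano group sits on C8, which also carries one hydrogen. As drawn, from left to right, this step is an electrocyclic ring opening of a cyclobutenone to a vinylketene. The ring of `CC(=O)O[C:3]1=[CH:5][C:9](=O)[C@H:8]1C#N` runs C3, C5, C9, C8, and C8 is bonded back to C3. C3 and C5 share the ring's carbon-carbon double bond, and C5 carries one hydrogen and no other group. C9 is the ketone carbon: it bears the carbonyl oxygen and lies between C5 and C8. C8 is the one saturated ring carbon and the one stereocentre of the molecule as drawn. The cyano-bearing carbon therefore has two ring neighbours, the ketone carbon C9 and the acetoxy-bearing carbon C3. The acetyl part of the ester stands one oxygen away from C3, and none of its bonds is among those that change.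

One bond breaks: C9-C8, the ring bond between the ketone carbon and the cyano-bearing carbon. In the same step, C9-C5 rises to a double bond, C3-C8 rises to a double bond, and C5-C3 drops to a single bond. All four of these bonds lie among the four ring carbons, and each substituent stays on the carbon that bore it in the reactant.

The product `CC(=O)O/[C:3]([CH:5]=[C:9]=O)=[CH:8]/C#N` is an open chain with no ring. New in it are the ketene unit, in which C5 bears one hydrogen and C9 bears the oxygen, and the alkene C3-C8, drawn with a defined geometry. In that alkene C3 bears the acetoxy group and the ketene chain, and C8 bears the cyano group and its hydrogen.

In this class one molecule passes through the saddle point; level, geometries and harmonic frequencies: B3LYP-D3(BJ)/def2-SVP; an ideal gas, 298.15 K, 1 atm; barriers count from the minimum at the reactant end of the path. From electronic to Gibbs free energy a barrier adds three changes: zero-point energy, thermal enthalpy, and entropy times minus the temperature. In electronic energy 18.9 kcal/mol, in free energy 17.6 kcal/mol: this reaction's correction comes to -1.3 kcal/mol. 96 reactions of the class are counted: their median correction is -1.4 kcal/mol, and four of five run from -2.0 kcal/mol to -1.0 kcal/mol; here it lies inside that range. For a further reaction of the class: its electronic barrier less 1.4 kcal/mol, margin 0.6 kcal/mol: enough in at least four of five counted reactions. For this reaction the median correction gives 17.5 kcal/mol, the computed barrier 17.6 kcal/mol: a gap of 0.1 kcal/mol, inside the margin.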